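`N#CC[CH:8]=[CH2:2].O=[N+]([O-])c1cccc([C:3](=[O:5])[O:4][OH:10])c1`

Note to self: start with what sits where. C8 and C2 are the two ends of the double bond. C8 carries a cyanomethyl group and C2 is a bare methylene end. In the other molecule O10 is the outer oxygen of the peroxy chain. It holds H10 and is bonded to O4, and O4 sits on the carbonyl carbon C3, whose double bond goes to O5. C3 hangs on a benzene ring with a nitro group meta to it.

Written out, the step is `N#CC[CH:8]=[CH2:2].O=[N+]([O-])c1cccc([C:3](=[O:5])[O:4][OH:10])c1>>N#CC[C@H:8]1[CH2:2][O:10]1.O=[N+]([O-])c1cccc([C:3]([OH:5])=[O:4])c1`. O10-H10 and O10-O4 break, while C2-O10, C8-O10 and H10-O5 form. C2-C8 drops to a single bond, C3-O5 drops to a single bond, and O4-C3 rises to a double bond. As drawn, from left to right, this step is an epoxidation of an alkene by a peracid (the Prilezhaev reaction).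

The forecaster reasoned that the cyano group would pull electron density out of the double bond. It expected a poorer alkene to raise the barrier against an electrophilic oxygen. The forecaster thought the nitro group would make the carboxylate a better leaving group and the transferred oxygen more electrophilic, and that this would lower the barrier. The forecaster judged that the two effects would partly cancel. On the energy of the whole step, the forecaster argued that giving up a weak oxygen-oxygen bond and a pi bond for two carbon-oxygen bonds and a carboxylic acid would be strongly exothermic. It expected the cyano group to change that very little.

Now the climb itself. Unless something else is named, an energy here is an electronic energy at ωB97M-V/def2-TZVP on geometries from B3LYP-D3(BJ)/def2-SVP in the gas phase, and a barrier is counted from the separated molecules. The calculation finds a barrier in electronic energy above the separated molecules at ωB97M-V/def2-TZVP//B3LYP-D3(BJ)/def2-SVP in the gas phase that comes to 24.2 kcal/mol. The blind forecast of 16.0 kcal/mol for the barrier in electronic energy above the separated molecules at ωB97M-V/def2-TZVP//B3LYP-D3(BJ)/def2-SVP in the gas phase was 8.2 kcal/mol too low.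

That is one number for one saddle point, and the other kinds of energy come next. With zero-point energy included, the step has a barrier in electronic energy with zero-point energy above the separated molecules at ωB97M-V/def2-TZVP//B3LYP-D3(BJ)/def2-SVP in the gas phase that comes to 24.0 kcal/mol. The enthalpy of activation is the enthalpy difference between the saddle point and the starting molecules: electronic energy plus zero-point and thermal energy, with no entropy term. For enthalpy the calculation has a barrier in enthalpy above the separated molecules at ωB97M-V/def2-TZVP//B3LYP-D3(BJ)/def2-SVP in the gas phase that comes to 24.0 kcal/mol. Free energy is the next stop, and here the step has a barrier in free energy (harmonic, 1 atm) above the separated molecules at ωB97M-V/def2-TZVP//B3LYP-D3(BJ)/def2-SVP in the gas phase that comes to 34.9 kcal/mol. Going from electronic energy to free energy (harmonic, 1 atm) at B3LYP-D3(BJ)/def2-SVP in the gas phase raises the barrier, counted from the separated molecules, by 10.7 kcal/mol. Giving the low modes their own treatment leaves a barrier in free energy (low modes after Grimme, 1 atm) above the separated molecules at ωB97M-V/def2-TZVP//B3LYP-D3(BJ)/def2-SVP in the gas phase that comes to 36.9 kcal/mol. Moving the standard state gives a barrier in free energy (harmonic, 1 M) above the separated molecules at ωB97M-V/def2-TZVP//B3LYP-D3(BJ)/def2-SVP in the gas phase that comes to 33.1 kcal/mol. The low-mode treatment at that same standard state gives a barrier in free energy (low modes after Grimme, 1 M) above the separated molecules at ωB97M-V/def2-TZVP//B3LYP-D3(BJ)/def2-SVP in the gas phase that comes to 35.0 kcal/mol.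

Now where the step leads. The path has a reaction energy of -57.4 kcal/mol in electronic energy between the minima at the two ends of the path at B3LYP-D3(BJ)/def2-SVP in the gas phase. The path also has a reaction energy of -57.1 kcal/mol in electronic energy between the minima at the two ends of the path at ωB97M-V/def2-TZVP//B3LYP-D3(BJ)/def2-SVP in the gas phase. The two sides have a reaction energy of -50.7 kcal/mol in electronic energy between the separate, relaxed molecules of the two sides at ωB97M-V/def2-TZVP//B3LYP-D3(BJ)/def2-SVP in the gas phase. The blind forecast of -50.0 kcal/mol for the reaction energy in electronic energy between the separate, relaxed molecules of the two sides at ωB97M-V/def2-TZVP//B3LYP-D3(BJ)/def2-SVP in the gas phase was 0.7 kcal/mol too high, which counts as a hit.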